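The forecaster could see the structures of the two molecules, the bonds that change, the level of theory, the medium and what was asked. It could see no number from the calculation: no energy, no length, no charge. The step is drawn as `C1CO[B:3]([CH2:9][CH:7]=[CH2:6])O1.C1C[C:8](=[O:4])C1>>C1C[C:8]([CH2:6][CH:7]=[CH2:9])([O:4][B:3]2OCCO2)C1`.

The step drawn here, read from left to right, is an allylboration of a ketone with two like groups, in which the allyl group passes to the carbonyl carbon over a ring of six as boron passes to oxygen, giving a boron alkoxide.

Partner A is `[CH2:6]=[CH:7][CH2:9][B:3]1OCCO1`, which bears B3, C6, C7 and C9, and partner B is `[O:4]=[C:8]1CCC1`, which bears O4 and C8.

Read off the drawing, B3 stands in a five-membered ring with two oxygens and carries the allyl chain through C9. C6 is the terminal carbon of that chain, joined to C7 by the double bond. C8 is the carbonyl carbon of a four-membered ring, and O4 is its oxygen. Two bonds form, C6-C8 and B3-O4, and one breaks, C9-B3. In the same step C7-C9 rises to a double bond, and C6-C7 and O4-C8 each drop to a single bond.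

What should happen at boron? The forecaster pictured O4 reaching the empty orbital on B3 as the earliest event of the step. It expected B3-O4 to be fairly short at the saddle point. It also expected C9-B3 to be only slightly stretched from its resting length, since boron should shed that carbon as oxygen arrives.

How high should the climb be? The forecaster reasoned that the glycol ring would shield boron little. It thought that the four-membered ketone should be a reactive carbonyl, since C8 would gain by going from trigonal to tetrahedral. It also argued that a ketone should pay a price against an aldehyde, since its carbonyl carbon would be less electrophilic. The forecaster concluded that these factors would settle the electronic barrier at one definite figure.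

What should the saddle point look like as a whole? The forecaster reasoned that an advanced B3-O4, a partly made C6-C8 and a slightly stretched C9-B3 would balance one another. It concluded that the transition state would be central.

The energies come next. Unless something else is named, an energy here is an electronic energy at ωB97M-V/def2-TZVP on geometries from B3LYP-D3(BJ)/def2-SVP in the gas phase, and a barrier is counted from the separated molecules. Across the whole step the calculation gives a reaction energy in electronic energy between the separate, relaxed molecules of the two sides at ωB97M-V/def2-TZVP//B3LYP-D3(BJ)/def2-SVP in the gas phase that comes to -37.7 kcal/mol. At the saddle point, split into its two partners, the 37.8 kcal/mol of electronic energy to distort partner A, the 13.2 kcal/mol of electronic energy to distort partner B and the electronic interaction energy of -47.7 kcal/mol between them add up to the barrier of 3.3 kcal/mol in electronic energy above the separated molecules at B3LYP-D3(BJ)/def2-SVP in the gas phase. The climb to the saddle point is a barrier of 8.4 kcal/mol in electronic energy above the separated molecules at ωB97M-V/def2-TZVP//B3LYP-D3(BJ)/def2-SVP in the gas phase. The blind forecast of 14.0 kcal/mol for the barrier in electronic energy above the separated molecules at ωB97M-V/def2-TZVP//B3LYP-D3(BJ)/def2-SVP in the gas phase came out 5.6 kcal/mol too high.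

What are the lengths at the boron end? The optimised structures have B3-O4 at 1.35 Å at the product end of the path and B3-O4 at 1.54 Å at the transition state. The forecast of 1.70 Å for B3-O4 came out 0.16 Å too long.

Then the bond to boron that breaks. The path has C9-B3 at 1.57 Å at the reactant end of the path and C9-B3 at 1.72 Å at the transition state. The forecast of 1.75 Å for C9-B3 came out 0.03 Å too long, which counts as a hit.

Which way does charge pass between the partners? The charges are IAO charges and the bond orders are of Wiberg's kind, in the IAO basis, at B3LYP-D3(BJ)/def2-SVP. Partner B has given up 0.11 e of charge at the transition state, and partner A has taken up 0.11 e of charge at the transition state. The orbitals of the partners come next. The gap from the HOMO of partner A to the LUMO of partner B at B3LYP-D3(BJ)/def2-SVP, 6.0 eV, is smaller than the gap from the HOMO of partner B to the LUMO of partner A at B3LYP-D3(BJ)/def2-SVP, 7.2 eV.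

How far have the three bonds come at the saddle point? The new carbon-carbon bond has C6-C8 at 2.23 Å at the transition state. The calculation assigns a bond order of 0.31 for C6-C8, a bond order of 0.70 for B3-O4 and a bond order of 0.68 for C9-B3. C6-C8 has made 32% of its change in bond order, B3-O4 has made 60% of its change in bond order, and C9-B3 has made 29% of its change in bond order. The three forming and breaking bonds have made 40% of their change in bond order on average. The blind forecast that the transition state would be central holds: this is a central transition state.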